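Which way round does this diazo compound add to this alkene, and what does each orientation come to at its transition state?

Let us begin with the drawings. In `C[C:6](C)=[N+:7]=[N-:4]` the carbon C6 carries two methyl groups and is double-bonded to N7, and N7 is double-bonded to N4. N7 bears a formal positive charge and N4 a formal negative one. In `CC[CH:1]=[C:2](C)C` a double bond joins C1 and C2. C1 carries an ethyl group and a hydrogen, and C2 carries two methyl groups. The ends of the three-atom chain are C6 and N4, and the ends of the double bond are C1 and C2. Each end of the chain has to bond to one alkene carbon, and there are two ways of pairing them. Notice what this means for the names: C2 is the methyl-bearing carbon of the alkene, and the name of each path says which end of the chain it bonds to.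

In the methyl-bearing carbon at carbon path, drawn `C[C:6](C)=[N+:7]=[N-:4].CC[CH:1]=[C:2](C)C>>CC[C@H:1]1[N:4]=[N:7][C:6](C)(C)[C:2]1(C)C`, C2 goes to the carbon end of the chain: C6-C2 forms, and N4-C1 forms. In the methyl-bearing carbon at nitrogen path, drawn `C[C:6](C)=[N+:7]=[N-:4].CC[CH:1]=[C:2](C)C>>CC[CH:1]1[C:6](C)(C)[N:7]=[N:4][C:2]1(C)C`, C2 goes to the nitrogen end: N4-C2 forms, and C6-C1 forms. Either way two bonds form, and the product is a ring of five atoms holding a nitrogen-nitrogen double bond. In `CC[C@H:1]1[N:4]=[N:7][C:6](C)(C)[C:2]1(C)C` the two carbons with methyl pairs, C6 and C2, are bonded to each other, and C1 is bonded to N4. In `CC[CH:1]1[C:6](C)(C)[N:7]=[N:4][C:2]1(C)C` C1 lies between C6 and C2, and C2 is bonded to N4. On both paths C6-N7 drops to a single bond and C1-C2 drops to a single bond. The calculation has the reacting atoms in a ring of five atoms at the transition state of both paths.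

The atoms are the same and only the pairing differs. Two questions stay open. What does each transition state look like, and how high is each barrier?

Charges are IAO charges and bond orders are Wiberg bond orders in the IAO basis, at B3LYP-D3(BJ)/def2-SVP. Now, how far has each new bond come? Begin with the pairing of C6 with C2 and of N4 with C1: C6-C2 stands at 34% of its change in bond order at the transition state of the methyl-bearing carbon at carbon path, and N4-C1 stands at 33% of its change in bond order. The other pairing has its own figures: C6-C1 stands at 34% of its change in bond order at the transition state of the methyl-bearing carbon at nitrogen path, and N4-C2 stands at 30% of its change in bond order.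

Now the heights. Both paths start from the same two molecules. Here the level is ωB97M-V/def2-TZVP//B3LYP-D3(BJ)/def2-SVP in the gas phase, energies are told in electronic energy and a barrier is measured from the separated molecules, save where something else is named. The calculation finds that from the methyl-bearing carbon at nitrogen path to the methyl-bearing carbon at carbon path the barrier in electronic energy above the separated molecules at ωB97M-V/def2-TZVP//B3LYP-D3(BJ)/def2-SVP in the gas phase goes up by 2.6 kcal/mol, from 14.9 kcal/mol to 17.5 kcal/mol. With those two barriers in hand, the methyl-bearing carbon at nitrogen path is favoured over the methyl-bearing carbon at carbon path, of the paths computed.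

What sets the two transition states apart? Let us take it one question at a time. Where does each one lie along its path? The transition state is early in both paths. Is one new bond out in front on either path? At the transition state of the methyl-bearing carbon at carbon path, C6-C2 and N4-C1 are about equally far along. Likewise, at the transition state of the methyl-bearing carbon at nitrogen path, C6-C1 and N4-C2 are about equally far along.

What about the charges at the two ends of the chain? The two paths are about the same in the charge on C6 and the charge on N4, all at the transition state. The alkene carbons are the atoms that change partners, and their charges can be read path by path. For the pairing of C2 with C6, the calculation has C2 with a charge of -0.01 e at the transition state of the methyl-bearing carbon at carbon path and C1 with a charge of -0.15 e. For the pairing of C2 with N4, the optimised structure has C2 with a charge of 0.01 e at the transition state of the methyl-bearing carbon at nitrogen path and C1 with a charge of -0.17 e.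

And the two products? The reaction energy in electronic energy between the separate, relaxed molecules of the two sides at ωB97M-V/def2-TZVP//B3LYP-D3(BJ)/def2-SVP in the gas phase on the methyl-bearing carbon at nitrogen path, -43.1 kcal/mol, is lower than that on the methyl-bearing carbon at carbon path, -41.3 kcal/mol. Finally, set the two barriers side by side once again: the barrier in electronic energy above the separated molecules at B3LYP-D3(BJ)/def2-SVP in the gas phase on the methyl-bearing carbon at carbon path, 14.1 kcal/mol, is higher than that on the methyl-bearing carbon at nitrogen path, 11.8 kcal/mol.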